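What sits on or next to the reacting atoms of `CO[C:4]1=[C:9](c2ccncc2)[CH2:2][N:7]=[N:5][CH2:8]1>>CO[C:4]([C:9](c1ccncc1)=[CH2:2])=[CH2:8].[N:7]#[N:5]`? C4 carries a methoxy group through its oxygen. C9 carries a pyridyl group, joined through the ring carbon opposite the pyridine nitrogen. These two substituted carbons are joined to each other by the double bond C9-C4.

What of the other reacting atoms? C2 and C8 are methylene carbons, with two hydrogens each and no other substituent. C2 stands next to C9, the carbon with the pyridyl group, and C8 stands next to C4, the carbon with the methoxy group. N5 and N7 carry no group at all: N7 is bonded to C2, N5 is bonded to C8, and a double bond joins the two nitrogens.

How are these atoms linked in the starting molecule? `CO[C:4]1=[C:9](c2ccncc2)[CH2:2][N:7]=[N:5][CH2:8]1` holds a six-membered ring of four carbons and two nitrogens, which runs from C4 to C9, on to C2, N7, N5 and C8, and back to C4.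

As drawn, from left to right, this step is a retro-Diels-Alder loss of dinitrogen from a 3,6-dihydropyridazine to a diene.

Which bonds break? Two do: C2-N7 breaks, and C8-N5 breaks. These are the two links between the nitrogen pair and the carbon frame, and with them gone the ring is open.

What becomes of the bonds that stay? C2-C9 rises to a double bond. C4-C8 rises to a double bond. C9-C4 drops to a single bond. N5-N7 rises to a triple bond.

What comes out at the far end of the step? One product is dinitrogen, `[N:7]#[N:5]`, made of N5 and N7. The other is the diene `[CH2:8]=[C:4](OC)[C:9](=[CH2:2])c1ccncc1`, an open chain of four carbons running from C2 through C9 and C4 to C8. Its two ends are the former ring methylene carbons, now unsubstituted methylene ends. Its two inner carbons still bear the groups they bore in the ring: the pyridyl group on C9 and the methoxy group on C4. Neither group has a bond on the list of those that change.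

How far a bond has come means the share that it has made of its change in Wiberg bond order between the path's two ends; energies are electronic, at B3LYP-D3(BJ)/def2-SVP, in the gas phase, counted from the minimum at the reactant end of the path. This step's barrier is 9.5 kcal/mol and its reaction energy -35.8 kcal/mol. The saddle point in numbers: C2-N7 1.73 Å (bond order 0.66) and C8-N5 1.93 Å (bond order 0.54).

At the saddle point the two breaking bonds have come 37% of their way on the mean; its class, 274 steps computed alike, has a median of 38%, with eight of ten from 35% to 41%: this step lies inside that span. Up to a reaction energy of -31.5 kcal/mol, their median, these steps make up the more downhill half, with saddle points at a median of 38%; the other half at 39%: within a point of each other: in this class the two halves do not part; this step is of the more downhill half. Over 87 classes computed alike the classes' saddle points lie at a median of 27% in the most downhill third of the classes, by their median reaction energies (-107.9 kcal/mol to -31.5 kcal/mol), of 39% in the middle third and of 51% in the third at the uphill end (-9.5 kcal/mol to +39.7 kcal/mol); this step's class, at -31.5 kcal/mol, stands in the first third; for related steps textbooks know this direction, the more downhill the earlier the saddle point, as the Hammond postulate. Eight of ten or more of the steps of this step's class keep within 3 points of its median; allow for as much on a next step of the class. On the same geometries the more reliable ωB97M-V/def2-TZVP gives this step a reaction energy of -41.7 kcal/mol. At ωB97M-V/def2-TZVP the median reaction energy for this step's class would be about -36 kcal/mol in place of -31.5 kcal/mol.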